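At the reactant end of the path, before any bond has started to change, stand two molecules: `C/[N+:8]([O-:1])=[CH:7]/C1CC1` and `c1coc(C[C:5]#[CH:9])n1`. Drawn as one step, with labels on the reacting atoms, the reaction is `C/[N+:8]([O-:1])=[CH:7]/C1CC1.c1coc(C[C:5]#[CH:9])n1>>C[N:8]1[O:1][CH:9]=[C:5](Cc2ncco2)[C@H:7]1C1CC1`. As drawn, from left to right, this step is a 1,3-dipolar cycloaddition of a nitrone to an alkyne.

In the first molecule, N8 bears a methyl group, carries the formal positive charge and is joined by a double bond to C7 and by a single bond to O1, which carries the formal negative charge. C7 bears a hydrogen and a cyclopropyl ring of three carbons. In the second molecule, C5 and C9 are joined by a triple bond. C9 is the terminal carbon with its hydrogen, and C5 bears a methylene group that links it to a five-membered ring holding one oxygen and one nitrogen, attached at the carbon between these two atoms.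

The product, `C[N:8]1[O:1][CH:9]=[C:5](Cc2ncco2)[C@H:7]1C1CC1`, shows what has to happen. Two bonds form, C7-C5 and O1-C9. In the same step C7-N8 drops to a single bond and C5-C9 drops to a double bond. The atoms N8, O1, C9, C5 and C7 make up a new ring of five atoms, which bears the methyl group on N8, the cyclopropyl ring on C7 and the methylene link on C5, while C9 keeps its hydrogen. The drawn product carries formal charges on neither N8 nor O1.

Two conventions apply from here on. Unless the sentence names something else, read every energy as electronic energy at B3LYP-D3(BJ)/def2-SVP in the gas phase and every barrier as measured from the complex of the two partners. The bond orders are of Wiberg's kind, in the IAO basis and the charges are IAO charges. Three matters stay open: the place of the transition state on the path, its height and the state of the new bonds there.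

The atoms to look at along the path are C7 with C5 and O1 with C9, and the point at 26% of the stretch of the path in which the bonds change has an electronic energy at B3LYP-D3(BJ)/def2-SVP in the gas phase of 14.8 kcal/mol above the complex of the two partners, with 2.42 Å for C7-C5 (bond order 0.17), 2.18 Å for O1-C9 (0.21). Where does the transition state lie? 41% of the stretch of the path in which the bonds change lies before the transition state. How high does it stand? For this saddle point the calculation returns a 17.2 kcal/mol barrier at B3LYP-D3(BJ)/def2-SVP in the gas phase, in electronic energy, above the complex of the two partners, beside a 20.1 kcal/mol barrier at ωB97M-V/def2-TZVP//B3LYP-D3(BJ)/def2-SVP in the gas phase, in electronic energy, above the complex of the two partners. How far have C7-C5 and O1-C9 come there? At the transition state the two forming bonds stand, on average, at 32% of their change in bond order; under 40% counts as early and over 60% as late, so it is early; the per cent of the stretch measures something else, the place on the way. Along the path the bonds change in one stage.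

On the product side of the transition state the same atom pairs, C7 with C5 and O1 with C9, come back into view, and the point at 96% of the stretch of the path in which the bonds change has an electronic energy at B3LYP-D3(BJ)/def2-SVP in the gas phase of 28.4 kcal/mol below the complex of the two partners, with 1.61 Å for C7-C5 (bond order 0.92), 1.45 Å for O1-C9 (0.99). The path goes on beyond the point at 96% of that stretch: the energy there is still 11.7 kcal/mol above the minimum at the product end of the path. The calculation gives a -40.1 kcal/mol reaction energy at B3LYP-D3(BJ)/def2-SVP in the gas phase, in electronic energy, between the minima at the two ends of the path.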